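`CC(=O)C[N+:8]([B-:9](F)(F)[CH2:6][CH:5]=[CH2:3])=[CH2:2]`

A: C3-C2 has to be made and C6-B9 has to be broken, in this step: `CC(=O)C[N+:8]([B-:9](F)(F)[CH2:6][CH:5]=[CH2:3])=[CH2:2]>>CC(=O)C[N:8]([B:9](F)F)[CH2:2][CH2:3][CH:5]=[CH2:6]`.

B: Start with the atoms around those two bonds, on the left-hand side.

A: C6 is a methylene carbon on B9, and it carries C5, which is double-bonded to the terminal carbon C3. B9 also holds two fluorines and is bonded to N8. N8 is double-bonded to C2, a methylene end, and it bears a chain that ends in a methyl ketone. The formal charges are plus on N8 and minus on B9.

B: Now the right-hand side.

A: C2 is bonded to C3, and both are methylene carbons in an open chain that runs from N8 to C6. C6 is a terminal carbon, and B9 keeps N8 and its two fluorines. Neither N8 nor B9 carries a formal charge. The chain on N8 with its ketone is drawn alike on both sides.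

B: Name the other bonds that the drawing changes.

A: C5-C6 rises to a double bond, C3-C5 drops to a single bond, and N8-C2 drops to a single bond.

B: And the ring?

A: Going round it, the atoms are C2, N8, B9, C6, C5 and C3. At the transition state these six reacting atoms lie as a boat.

B: Give the step its name.

A: The step drawn here, read from left to right, is a transfer of the allyl group from boron to the imine carbon within the adduct of an allylborane with an imine, over a ring of six, giving an aminoborane.

B: What do the energies and bond orders here refer to?

A: Unless something else is named, an energy here is an electronic energy at B3LYP-D3(BJ)/def2-SVP in the gas phase and a barrier is counted from the minimum at the reactant end of the path. The bond orders are of Wiberg's kind, in the IAO basis.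

B: Now C3-C2 and C6-B9 along the path.

A: 24% of the way along the stretch of the path in which the bonds change, the electronic energy at B3LYP-D3(BJ)/def2-SVP in the gas phase lies 5.7 kcal/mol above the minimum at the reactant end of the path; C3-C2 measures 2.46 Å (bond order 0.16), C6-B9 measures 1.72 Å (0.75).

B: Where does the transition state lie?

A: The transition state is reached at 46% of the stretch of the path in which the bonds change. The climb to it is a 9.4 kcal/mol barrier at B3LYP-D3(BJ)/def2-SVP in the gas phase, in electronic energy, above the minimum at the reactant end of the path. Beside it stands a 13.1 kcal/mol barrier at ωB97M-V/def2-TZVP//B3LYP-D3(BJ)/def2-SVP in the gas phase, in electronic energy, above the minimum at the reactant end of the path.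

B: How far have the forming and breaking bonds changed at the transition state?

A: At the transition state the two forming and breaking bonds stand, on average, at 40% of their change in bond order; under 40% counts as early and over 60% as late, so it is central; the per cent of the stretch measures something else, the place on the way.

B: Do C3-C2 and C6-B9 change together or one after the other?

A: Along the path C3-C2 and C6-B9 change together. Along the path the bonds change in one stage.

B: Then the last point of the stretch, for the same two bonds.

A: 100% of the way along the stretch of the path in which the bonds change, the electronic energy at B3LYP-D3(BJ)/def2-SVP in the gas phase lies 16.9 kcal/mol below the minimum at the reactant end of the path; C3-C2 measures 1.59 Å (bond order 0.95), C6-B9 measures 2.59 Å (0.05). The path goes on beyond the point at 100% of that stretch: the energy there is still 9.7 kcal/mol above the minimum at the product end of the path. The calculation gives a reaction energy of -26.6 kcal/mol at B3LYP-D3(BJ)/def2-SVP in the gas phase, in electronic energy, between the minima at the two ends of the path.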